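The diazo ketone `CC(=O)[C:7](C)=[N+:2]=[N-:5]` and the alkyne `COC(=O)C[C:6]#[C:4]C` are the common starting structures of both paths, and what differs is which alkyne carbon bonds to which end of the diazo group. In the diazo ketone, C7 carries a methyl group and an acetyl group and is joined by a double bond to N2, which bears the formal positive charge. N2 is joined in turn to the terminal N5, which bears the formal negative charge. In the alkyne, C6 and C4 share the triple bond. C6 carries a methylene group linked to the methyl ester, and C4 carries a methyl group. Neither alkyne carbon holds a hydrogen, and each path has to bond one of them to C7 and the other to N5. Exactly two pairings exist.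

Path 2 is drawn as `CC(=O)[C:7](C)=[N+:2]=[N-:5].COC(=O)C[C:6]#[C:4]C>>COC(=O)C[C:6]1=[C:4](C)[N:5]=[N:2][C@:7]1(C)C(C)=O`, and its new bonds are C7-C6 and N5-C4. Path 1 is drawn as `CC(=O)[C:7](C)=[N+:2]=[N-:5].COC(=O)C[C:6]#[C:4]C>>COC(=O)C[C:6]1=[C:4](C)[C@@:7](C)(C(C)=O)[N:2]=[N:5]1`, and its new bonds are C7-C4 and N5-C6. On each path two bonds form in the same step, and C7, N2, N5 and the two alkyne carbons close a ring of five atoms. In each product C7-N2 drops to a single bond, the two alkyne carbons are joined by a double bond inside the ring, and a double bond joins the two nitrogens. C7 is then a ring carbon with four different neighbours: the methyl group, the acetyl group, N2 and one former alkyne carbon. The two products are constitutional isomers. In the product of path 2, C7 is bonded to the ring carbon that carries the ester side chain, and the methyl-bearing C4 is bonded to N5. In the product of path 1, C7 is bonded to the methyl-bearing C4, and the carbon with the ester side chain is bonded to N5.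

The bond orders are of Wiberg's kind, in the IAO basis, at B3LYP-D3(BJ)/def2-SVP. With that measure in hand, three questions stand open for each path. How long are the new bonds at the transition state? How far has each of them come there? What barrier does each path show, and can the two paths be told apart by it?

Take path 2. Its transition state has the reacting atoms in a ring of five atoms and is s-trans: the non-reacting carbonyl group on C7 has its oxygen on the side of its bond to C7 away from the double bond C7-N2. The optimised structure there shows lengths of 2.30 Å for C7-C6 and 2.18 Å for N5-C4 at the transition state of path 2. On the scale of bond order, C7-C6 stands at 29% of its change in bond order, and N5-C4 stands at 28% of its change in bond order.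

Path 1 also has its reacting atoms in a ring of five atoms at the transition state, again s-trans. Its saddle point, where C7 meets C4 and N5 meets C6, shows lengths of 2.29 Å for C7-C4 and 2.17 Å for N5-C6 at the transition state of path 1. C7-C4 stands at 28% of its change in bond order, and N5-C6 stands at 28% of its change in bond order.

For the energies that now enter, unless the sentence names something else, read every energy as electronic energy at ωB97M-V/def2-TZVP on geometries from B3LYP-D3(BJ)/def2-SVP in the gas phase and every barrier as measured from the separated molecules. Set side by side, the barrier in electronic energy above the separated molecules at ωB97M-V/def2-TZVP//B3LYP-D3(BJ)/def2-SVP in the gas phase on path 1, 15.6 kcal/mol, and that on path 2, 15.7 kcal/mol, are about the same. In the calculation, the barrier in electronic energy above the separated molecules at ωB97M-V/def2-TZVP//B3LYP-D3(BJ)/def2-SVP in the gas phase of path 2 and that of path 1 lie 0.1 kcal/mol apart, which counts as about the same. As to a choice between them, path 1 and path 2 lie too close to name a winner.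

As for the two products, the reaction energy in electronic energy between the separate, relaxed molecules of the two sides at ωB97M-V/def2-TZVP//B3LYP-D3(BJ)/def2-SVP in the gas phase on path 1, -53.2 kcal/mol, and that on path 2, -53.5 kcal/mol, are about the same. On the place of the saddle points along the way, the transition state is early in both paths. Finally, for the method that supplied the geometries, the barrier in electronic energy above the separated molecules at B3LYP-D3(BJ)/def2-SVP in the gas phase on path 1, 11.0 kcal/mol, and that on path 2, 11.1 kcal/mol, are about the same.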